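`C=[C:6](O/[C:8](C)=[CH:9]/N)[NH2:2]`

Take nothing on trust; begin with what the drawing demands. Two bonds have to be made, C6-C8 and N2-C9, and one has to be broken, C6-N2. The reactant is `C=[C:6](O/[C:8](C)=[CH:9]/N)[NH2:2]`, the product `C=[C:6]1O[C@:8]1(C)[CH:9](N)[NH2:2]`.

What do the structures alone tell us? In the reactant the amino nitrogen N2 is attached to C6, and C6 is linked through an oxygen atom to C8. C8 carries a methyl group and is drawn with a double bond to C9, which bears an amino group of its own. In the product N2 is attached to C9, so C9 carries two amino groups. C6 is now joined to C8, and with the oxygen these two carbons make a three-membered ring. The methylene group on C6 is drawn unchanged on both sides. C8-C9 drops to a single bond. The amino group thus migrates from one carbon to another while a small ring closes. At the transition state the reacting atoms C6, N2, C9 and C8 form a ring of four atoms.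

That leaves several things open. Do the three bonds change in one go, or one by one? Where on the path does the top of the barrier lie, and how do the atoms stand there? How high is that top? What is still unfinished near the product end?

Before any answer, the terms must be fixed. For the bonds, by bond order is meant the Wiberg bond order in the IAO basis. For the energies, barriers are counted from the minimum at the reactant end of the path; unless something else is named they are given in electronic energy, in the gas phase, at B3LYP-D3(BJ)/def2-SVP.

Take the sequence to begin with, and ask about the two bonds that involve the migrating nitrogen. In the calculation, along the path N2-C9 changes before C6-N2. The same question can be put for the two bonds that are made, and here along the path N2-C9 changes before C6-C8. Does that amount to separate episodes? The computed path says that along the path the bonds change in one stage.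

Now the location of the top. What has to be known is its position in the stretch, and the transition state lies at 56% of the stretch of the path in which the bonds change. Look at the four-membered ring at that place, and at each of its three changing sides: 56% into the stretch of the path in which the bonds change, the electronic energy at B3LYP-D3(BJ)/def2-SVP in the gas phase stands at 76.5 kcal/mol above the minimum at the reactant end of the path; C6-C8 is 1.78 Å long (bond order 0.47), N2-C9 is 1.60 Å long (0.79), C6-N2 is 1.58 Å long (0.75).

How high is that, stated as a barrier? The path's own top corresponds to a 76.5 kcal/mol barrier in electronic energy above the minimum at the reactant end of the path at B3LYP-D3(BJ)/def2-SVP in the gas phase. A sceptic wants a second opinion on the same geometry, and the single-point energy yields a 74.2 kcal/mol barrier in electronic energy above the minimum at the reactant end of the path at ωB97M-V/def2-TZVP//B3LYP-D3(BJ)/def2-SVP in the gas phase.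

What remains is the far side of the top. The thing to check there is the distance between N2 and the carbon it started on, and the state of the two bonds that make up the product: 98% into the stretch of the path in which the bonds change, the electronic energy at B3LYP-D3(BJ)/def2-SVP in the gas phase stands at 46.1 kcal/mol above the minimum at the reactant end of the path; C6-C8 is 1.52 Å long (bond order 0.94), N2-C9 is 1.46 Å long (0.98), C6-N2 is 2.18 Å long (0.09).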